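`O[C@H:9]1COC=[N:4][CH2:8]1`

Which bonds have to be made and broken between C9, C8 and H8 in `O[C@H:9]1COC=[N:4][CH2:8]1>>O[CH2:9]COC=[N+:4]=[CH-:8]`? The bonds that change in this step: a carbon-hydrogen bond forms, a carbon-carbon bond breaks, a carbon-hydrogen bond breaks and a carbon-nitrogen single bond becomes a double bond; the members of its class, steps that start from one molecule, drawn from two public data sets and recomputed here, share this pattern. The sorting looks at the changing bonds and at which of them share an atom, at nothing beyond in the molecule; the members hold up to 10 non-hydrogen atoms. The reactant `O[C@@H:9]1[CH2:8][N:4]=COC1` is a single six-membered ring of four carbons, one oxygen and one nitrogen. N4 is joined to C8 by a single bond and to the ring carbon on its other side by a double bond; that carbon bears one hydrogen and is joined to the ring oxygen, which leads through a methylene carbon to C9. C8 is a methylene carbon between N4 and C9, and it bears H8 and one further hydrogen. C9 is the stereocentre of the ring and bears a hydroxyl group and one hydrogen of its own beside its two ring neighbours. H8 passes from C8 to C9 in the same step in which C9-C8 breaks, which opens the ring, and N4-C8 rises to a double bond. At the saddle point C9, C8 and H8 form a ring of three atoms, and N4 lies outside it. The product `[CH-:8]=[N+:4]=COC[CH2:9]O` is an open chain: C9 is now a methylene carbon bearing the hydroxyl group, N4 bears a formal positive charge between two double bonds, and C8 is a chain end with one hydrogen and a formal negative charge. Gas phase, electronic energies, barriers from the minimum at the reactant end of the path; the geometries come from B3LYP-D3(BJ)/def2-SVP. From B3LYP/def2-SVP to B3LYP-D3(BJ)/def2-SVP this step's barrier goes from 82.0 kcal/mol to 81.8 kcal/mol: by -0.2 kcal/mol. Of its class 94 steps are computed alike: for them that move has a median of 0.0 kcal/mol, and eight of ten lie between -0.5 kcal/mol and +0.4 kcal/mol: this step lies inside that span. The class's median move is small, 0.0 kcal/mol, so it is the allowance that counts; what carries over to a next step computed alike is the barrier at B3LYP/def2-SVP plus the class's median, with an allowance of 0.5 kcal/mol, as an estimate of the barrier at B3LYP-D3(BJ)/def2-SVP: it held in eight of ten or more of these steps. With nothing added this step's barriers at B3LYP/def2-SVP and at B3LYP-D3(BJ)/def2-SVP lie 0.2 kcal/mol apart; once the median is added the distance is 0.2 kcal/mol (the sum: 82.0 kcal/mol): within the allowance. This step is itself among the 94 steps counted. This step's barrier is better taken from ωB97M-V/def2-TZVP, which on the same geometries gives 92.0 kcal/mol.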